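Two bonds have to be made in `Fc1ccc([C:3]#[N+:6][O-:2])cc1.C1CC1[C:5]#[CH:8]>>Fc1ccc(-[c:3]2[n:6][o:2][c:5](C3CC3)[cH:8]2)cc1`: C3-C8 forms between the carbon of the nitrile oxide and the alkyne carbon that bears the hydrogen, and O2-C5 forms between the oxygen of the nitrile oxide and the alkyne carbon that bears the cyclopropyl ring. No bond is broken outright, but two triple bonds have to give way: C3-N6 and C8-C5 are triple bonds in the starting molecules, and each ends up as a bond of the new ring. In the nitrile oxide, C3 sits on a benzene ring that has fluorine para to it, and N6 stands between C3 and O2, with a formal positive charge on N6 and a formal negative charge on O2. The atoms that react at this molecule are its two ends, and N6 between them takes no new bond. The other molecule is a terminal alkyne: C8 carries a single hydrogen and C5 carries a cyclopropyl ring. What is new in the product is a ring of five atoms, running C3, N6, O2, C5, C8, with the formal charges gone; C3 now bears the fluorophenyl ring, and C5 bears O2 and the cyclopropyl ring.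

For this reaction's class there is a card (the numbers of one class's reactions, counted together), made from 42 reactions that we computed ourselves; as drawn, each is a 1,3-dipolar cycloaddition of a nitrile oxide to an alkyne; all of them pair a nitrile oxide with a terminal alkyne; where a reaction has more than one path, the card counts the one that bonds the substituted carbon of the alkyne to the oxygen end of the dipole. A barrier counts from the separated molecules; all energies are electronic, at ωB97M-V/def2-TZVP//B3LYP-D3(BJ)/def2-SVP in the gas phase. The barriers on the card centre on a median of 11.2 kcal/mol and, for eight of ten, stay between 8.6 kcal/mol and 14.7 kcal/mol. For a member left out, the estimate by the others' median lies 2.3 kcal/mol from its calculated barrier on the mean; it comes within two kcal/mol for 50% of the members. This reaction's own estimate, made without it, is 11.1 kcal/mol. Computed for this reaction itself, the barrier is 14.7 kcal/mol. Among the card's barriers this one lies at the upper edge of the span that holds eight of ten, within 0.1 kcal/mol of that end. The estimate is 3.6 kcal/mol too low; this miss is larger than the card's mean error, 2.3 kcal/mol. At the saddle point, for C3-C8 the card's middle eight tenths run from 2.10 Å to 2.21 Å, the card's estimate is 2.16 Å, the calculated length 2.20 Å; for O2-C5 the card's middle eight tenths run from 2.39 Å to 3.02 Å, the card's estimate is 2.68 Å, the calculated length 2.43 Å.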